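`C[S@@:6](=[O:8])[C:5](C)(Cc1ccco1)[CH3:1]`

On the board we have sulfur S6, which carries a methyl group and the oxygen O8, and whose third bond runs to C5. Next door, C5 holds four carbon-or-sulfur neighbours: S6, a methyl group, a methylene that leads to the furan ring, and the methyl carbon C1. One hydrogen of C1, H1, is the one we watch. Here is the step as drawn: `C[S@@:6](=[O:8])[C:5](C)(Cc1ccco1)[CH3:1]>>C[S:6][OH:8].C[C:5](Cc1ccco1)=[CH2:1]`.

The step drawn here, read from left to right, is a sulfoxide syn elimination.

Reading across the arrow, H1 leaves C1 and lands on O8. H1-O8 is the new bond, H1-C1 and C5-S6 break, C1-C5 rises to a double bond, and S6-O8 drops to a single bond. The furan ring stands unchanged on both sides.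

We optimise the saddle point and the minima on both sides at B3LYP-D3(BJ)/def2-SVP in the gas phase, and every other level is a single point on those geometries. How high is the saddle point above the reactant? How far does that number differ from level to level? And what does the step cost from one side to the other?

Unless the sentence names something else, read every energy as electronic energy at B3LYP-D3(BJ)/def2-SVP in the gas phase and every barrier as measured from the reactant at its lowest located minimum.

We take the shifts before the barriers, and first come the two levels that share a basis set. With B3LYP-D3(BJ)/def2-SVP as the reference, B3LYP/6-31G(d)//B3LYP-D3(BJ)/def2-SVP gives a barrier, counted from the reactant at its lowest located minimum, that is 1.3 kcal/mol higher, in electronic energy in the gas phase. On that same basis set, with B3LYP-D3(BJ)/def2-SVP as the reference, B3LYP-D3(BJ)/6-31G(d)//B3LYP-D3(BJ)/def2-SVP gives a barrier, counted from the reactant at its lowest located minimum, that is 3.5 kcal/mol higher, in electronic energy in the gas phase.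

Then come three levels on the other basis set, one functional after another. With B3LYP-D3(BJ)/def2-SVP as the reference, M06-2X/def2-TZVP//B3LYP-D3(BJ)/def2-SVP gives a barrier, counted from the reactant at its lowest located minimum, that is 10.6 kcal/mol higher, in electronic energy in the gas phase. For the second functional on that basis set, with B3LYP-D3(BJ)/def2-SVP as the reference, PBE0-D3(BJ)/def2-TZVP//B3LYP-D3(BJ)/def2-SVP gives a barrier, counted from the reactant at its lowest located minimum, that is 7.9 kcal/mol higher, in electronic energy in the gas phase. For the third, with B3LYP-D3(BJ)/def2-SVP as the reference, ωB97M-V/def2-TZVP//B3LYP-D3(BJ)/def2-SVP gives a barrier, counted from the reactant at its lowest located minimum, that is 11.9 kcal/mol higher, in electronic energy in the gas phase.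

As for the height of the saddle point itself, level after level on the same structures (the saddle point and the minima on both sides, from B3LYP-D3(BJ)/def2-SVP), the barrier in electronic energy above the reactant at its lowest located minimum in the gas phase reads 24.6 kcal/mol at B3LYP-D3(BJ)/def2-SVP, 25.9 kcal/mol at B3LYP/6-31G(d), 28.1 kcal/mol at B3LYP-D3(BJ)/6-31G(d), 35.2 kcal/mol at M06-2X/def2-TZVP, 32.5 kcal/mol at PBE0-D3(BJ)/def2-TZVP and 36.5 kcal/mol at ωB97M-V/def2-TZVP.

That leaves the cost of the whole step, from the reactant to the two separate products. We begin with a 14.8 kcal/mol reaction energy at B3LYP-D3(BJ)/def2-SVP in the gas phase, in electronic energy, between the separate, relaxed molecules of the two sides. Next comes an 8.3 kcal/mol reaction energy at B3LYP/6-31G(d)//B3LYP-D3(BJ)/def2-SVP in the gas phase, in electronic energy, between the separate, relaxed molecules of the two sides. Then comes an 18.2 kcal/mol reaction energy at B3LYP-D3(BJ)/6-31G(d)//B3LYP-D3(BJ)/def2-SVP in the gas phase, in electronic energy, between the separate, relaxed molecules of the two sides. On the other basis set, the calculation gives a 17.9 kcal/mol reaction energy at M06-2X/def2-TZVP//B3LYP-D3(BJ)/def2-SVP in the gas phase, in electronic energy, between the separate, relaxed molecules of the two sides. Beside it stands a 23.3 kcal/mol reaction energy at PBE0-D3(BJ)/def2-TZVP//B3LYP-D3(BJ)/def2-SVP in the gas phase, in electronic energy, between the separate, relaxed molecules of the two sides. The third functional there brings a 19.5 kcal/mol reaction energy at ωB97M-V/def2-TZVP//B3LYP-D3(BJ)/def2-SVP in the gas phase, in electronic energy, between the separate, relaxed molecules of the two sides.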